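Which groups sit on the reacting atoms of `CC[C:7](C)=[N+:6]=[N-:3].CCO[C:9]#[CH:4]>>CCO[C:9]1=[CH:4][C@@:7](C)(CC)[N:6]=[N:3]1`? C7 bears a methyl group and an ethyl group, C9 bears an ethoxy group through its oxygen, and C4 bears a hydrogen.

The step drawn here, read from left to right, is a 1,3-dipolar cycloaddition of a diazo compound to an alkyne.

What are the molecules on each side? On the left stand two: the diazo compound, whose chain C7, N6, N3 is drawn with a positive charge on N6 and a negative charge on N3, and the alkyne, whose triple bond runs between C4 and C9. On the right stands one: a five-membered ring made of C7, C4, C9, N3 and N6, with no formal charge on any atom.

Which bonds are new? C7-C4 forms, joining the carbon of the diazo compound to the hydrogen-bearing end of the alkyne. N3-C9 forms, joining the terminal nitrogen to the ethoxy-bearing carbon.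

Which bonds are gone? None of the bonds between the labelled atoms is lost outright. C7-N6 drops to a single bond, and the triple bond C4-C9 drops to a double bond.

What does the drawing add at C7? On the product side it is a stereocentre, with its methyl group, its ethyl group, N6 and C4 as four different substituents, and one configuration is drawn.

Both reaction energies are taken between the separate, relaxed molecules of the two sides, the reactant side's energy being taken off the product side's; in this class two molecules become one; the level is B3LYP-D3(BJ)/def2-SVP in the gas phase, for geometries and harmonic frequencies too.

The correction of this step is +4.8 kcal/mol: its reaction energy is -65.9 kcal/mol in electronic energy and -61.1 kcal/mol with zero-point energy.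

The correction is a change in zero-point energy, the energy that every vibration keeps even at absolute zero: two molecules end as one, so free motion has turned into further vibrations, and the product side holds more zero-point energy.

Over all 22,029 computed steps in which two molecules become one, whatever their class, none larger than 28 non-hydrogen atoms, the corrections have their median at +4.5 kcal/mol; +3.4 kcal/mol to +5.6 kcal/mol holds four in five; where no class is known, add 4.5 kcal/mol to the electronic reaction energy and keep a margin of 1.1 kcal/mol. That count is mostly of cycloadditions, though, and a whole class of any kind can lie outside its margin.

In this class by itself 479 steps are counted: a median correction of +4.5 kcal/mol, with four in five from +3.7 kcal/mol to +5.4 kcal/mol; this step's own correction lies inside that range.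

With the class known, add 4.5 kcal/mol to a further step's electronic reaction energy to get the one with zero-point energy, with a margin of 0.9 kcal/mol (how far that range reaches from its median); what the margin covers is the correction's spread, not the error of a reaction energy.

For this step the coarser estimate is -61.4 kcal/mol, the computed value -61.1 kcal/mol: 0.3 kcal/mol away, inside the coarser rule's margin of 1.1 kcal/mol.

With the class known, -65.9 kcal/mol plus 4.5 kcal/mol comes to -61.4 kcal/mol, which leaves 0.3 kcal/mol to the computed -61.1 kcal/mol, inside the class's margin of 0.9 kcal/mol; the two estimates are equally close.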